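A: Look at what sits on the reacting atoms in `Cl[B-:2](Cl)([CH2:5][CH:1]=[CH2:6])[N+:9](C1OCCO1)=[CH2:8]>>Cl[B:2](Cl)[N:9](C1OCCO1)[CH2:8][CH2:6][CH:1]=[CH2:5]`. B2 carries two chlorines, the methylene C5 and the nitrogen N9, and it bears a formal negative charge. N9 bears the formal positive charge. It holds a five-membered ring with two oxygens, attached through the carbon between those oxygens, and it is double-bonded to the methylene C8. C5 is joined to C1, and C1 is double-bonded to the terminal methylene C6.

B: Which bonds change as drawn?

A: C6-C8 forms and C5-B2 breaks. C1-C5 gains double-bond character, while C6-C1 drops to a single bond. N9-C8 drops to a single bond as well.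

The step drawn here, read from left to right, is a transfer of the allyl group from boron to the imine carbon within the adduct of an allylborane with an imine, over a ring of six, giving an aminoborane.

B: What shape does the saddle point take?

A: There the reacting atoms form a ring of six atoms, a chair. The saddle point and the minima on both sides were optimised at B3LYP-D3(BJ)/def2-SVP. Every other level is a single point on those geometries.

B: How high is the barrier, then, and how far does the number differ from one level to the next?

A: Unless something else is named, an energy here is an electronic energy at B3LYP-D3(BJ)/def2-SVP in the gas phase and a barrier is counted from the reactant at its lowest located minimum.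

B: Give me the shifts before any barrier. Start with B3LYP/6-31G(d).

A: Set against B3LYP-D3(BJ)/def2-SVP, B3LYP/6-31G(d)//B3LYP-D3(BJ)/def2-SVP moves the barrier, counted from the reactant at its lowest located minimum, by 0.0 kcal/mol: the two values count as about the same; both barriers are in electronic energy in the gas phase.

B: And B3LYP/def2-SVP, with the dispersion term gone from the geometry's own level?

A: At B3LYP-D3(BJ)/def2-SVP, in electronic energy, the D3(BJ) dispersion term moves the barrier, counted from the reactant at its lowest located minimum, by 0.7 kcal/mol: the two values count as about the same.

B: Now keep that term and go to B3LYP-D3(BJ)/def2-TZVP.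

A: Set against B3LYP-D3(BJ)/def2-SVP, B3LYP-D3(BJ)/def2-TZVP//B3LYP-D3(BJ)/def2-SVP raises the barrier, counted from the reactant at its lowest located minimum, by 1.5 kcal/mol; both barriers are in electronic energy in the gas phase.

B: What about M06-2X/def2-TZVP?

A: Set against B3LYP-D3(BJ)/def2-SVP, M06-2X/def2-TZVP//B3LYP-D3(BJ)/def2-SVP raises the barrier, counted from the reactant at its lowest located minimum, by 1.9 kcal/mol; both barriers are in electronic energy in the gas phase.

B: And ωB97X-D/def2-TZVP?

A: Set against B3LYP-D3(BJ)/def2-SVP, ωB97X-D/def2-TZVP//B3LYP-D3(BJ)/def2-SVP raises the barrier, counted from the reactant at its lowest located minimum, by 2.1 kcal/mol; both barriers are in electronic energy in the gas phase.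

B: What are the barriers themselves, in that same order of levels?

A: One set of structures, the saddle point and the minima on both sides as optimised at B3LYP-D3(BJ)/def2-SVP, gives a barrier in electronic energy above the reactant at its lowest located minimum in the gas phase of 3.8 kcal/mol at B3LYP-D3(BJ)/def2-SVP, 3.8 kcal/mol at B3LYP/6-31G(d), 4.5 kcal/mol at B3LYP/def2-SVP, 5.3 kcal/mol at B3LYP-D3(BJ)/def2-TZVP, 5.7 kcal/mol at M06-2X/def2-TZVP and 5.9 kcal/mol at ωB97X-D/def2-TZVP.

B: What does the step from the adduct to the aminoborane release, level by level?

A: The step from `C=CC[B-](Cl)(Cl)[N+](=C)C1OCCO1` to `C=CCCN(B(Cl)Cl)C1OCCO1` carries a reaction energy of -23.7 kcal/mol at B3LYP-D3(BJ)/def2-SVP in the gas phase, in electronic energy, between the reactant and the product, each at its lowest located minimum. Next stands a reaction energy of -24.8 kcal/mol at B3LYP/6-31G(d)//B3LYP-D3(BJ)/def2-SVP in the gas phase, in electronic energy, between the reactant and the product, each at its lowest located minimum. Then comes a reaction energy of -25.8 kcal/mol at B3LYP/def2-SVP//B3LYP-D3(BJ)/def2-SVP in the gas phase, in electronic energy, between the reactant and the product, each at its lowest located minimum.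

B: And the three remaining levels?

A: The calculation has a reaction energy of -22.2 kcal/mol at B3LYP-D3(BJ)/def2-TZVP//B3LYP-D3(BJ)/def2-SVP in the gas phase, in electronic energy, between the reactant and the product, each at its lowest located minimum. Then comes a reaction energy of -23.5 kcal/mol at M06-2X/def2-TZVP//B3LYP-D3(BJ)/def2-SVP in the gas phase, in electronic energy, between the reactant and the product, each at its lowest located minimum. The series ends on a reaction energy of -25.4 kcal/mol at ωB97X-D/def2-TZVP//B3LYP-D3(BJ)/def2-SVP in the gas phase, in electronic energy, between the reactant and the product, each at its lowest located minimum.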